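Methoxy member: `CC/[CH:3]=[N+:8](/C)[CH2-:4].CO/[CH:7]=[CH:9]/C>>CC[C@@H:3]1[N:8](C)[CH2:4][C@@H:7](OC)[C@@H:9]1C`

Trifluoromethyl member: `CC/[CH:3]=[N+:8](/C)[CH2-:4].C/[CH:9]=[CH:7]/C(F)(F)F>>CC[C@H:3]1[N:8](C)[CH2:4][C@H:7](C(F)(F)F)[C@H:9]1C`

One class holds both reactions shown: taken from left to right as drawn, either one is a 1,3-dipolar cycloaddition of an azomethine ylide to an alkene.

Same start in both: each left-hand side holds the same azomethine ylide. N8 bears a methyl group and a formal positive charge. It is double-bonded to C3, which bears an ethyl group, and single-bonded to C4, a methylene end with a formal negative charge. The other molecule on each left-hand side is an open-chain alkene with a C9-C7 double bond, and C9 bears a methyl group. Each right-hand side is one neutral molecule with a five-membered ring of N8, C3, C9, C7 and C4. Two new bonds to note: C3-C9 forms and C4-C7 forms. C3-N8 drops to a single bond, and C9-C7 drops to a single bond. No bond breaks outright in either reaction. The formal charges on N8 and C4 are gone. The one changed group is on C7: the methoxy member has a methoxy group there, joined through its oxygen, and the trifluoromethyl member has a trifluoromethyl group, joined through its carbon. On both sides, then, the group stands directly on an atom whose bonds change: alkene carbon C7 on the left, ring carbon C7 on the right.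

A reaction energy is, for both members, the difference between the separate, relaxed molecules of the two sides, left-hand side subtracted from right-hand side; structures are not part of the comparison: reactants and products are those optimised at B3LYP-D3(BJ)/def2-SVP for both levels; what is compared throughout is the electronic reaction energy in the gas phase; a difference of 1.0 kcal/mol or less is too close to call; above that, the lower reaction energy is the more negative or less positive one.

The methoxy member's reaction energy at B3LYP-D3(BJ)/def2-SVP amounts to -62.5 kcal/mol, the trifluoromethyl member's to -68.9 kcal/mol; the two differ by 6.4 kcal/mol, with the trifluoromethyl member the lower.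

Taken at ωB97M-V/def2-TZVP, the reaction energy is -68.4 kcal/mol in the methoxy member's case and -73.7 kcal/mol in the trifluoromethyl member's; the difference comes to 5.3 kcal/mol, and the lower value belongs to the trifluoromethyl member.

Subtracting the methoxy member's reaction energy from the trifluoromethyl member's gives the energy of a formal exchange: the trifluoromethyl member's reaction forwards, the methoxy member's backwards.

The step from B3LYP-D3(BJ)/def2-SVP to ωB97M-V/def2-TZVP changes the reaction energy of the methoxy member by -5.9 kcal/mol and that of the trifluoromethyl member by -4.8 kcal/mol; the difference reads -6.4 kcal/mol at B3LYP-D3(BJ)/def2-SVP and -5.3 kcal/mol at ωB97M-V/def2-TZVP and so changes by 1.1 kcal/mol.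

The count for this class covers 603 pairs built from 487 reactions: by size, reaction energies shift by 6.5 kcal/mol in the median and differences change by 0.8 kcal/mol; eight in ten differences change by no more than 1.4 kcal/mol; a lower member is named at B3LYP-D3(BJ)/def2-SVP in 488 pairs; at ωB97M-V/def2-TZVP that member stays lower in 442, gives way in 2, and the call is too close in 44; this pair is one of the pairs counted for the class.

In the case of one more pair from this class, the difference at B3LYP-D3(BJ)/def2-SVP is kept as the estimate at ωB97M-V/def2-TZVP, with 1.4 kcal/mol either way covering eight cases out of ten; the lower member stays the lower in 442 of 488 pairs that can be ranked; one reaction energy alone shifts by 6.5 kcal/mol in the median, at least double the 0.8 kcal/mol of a difference; what is measured is the change of level, not the error of either level.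

For this pair the rule is off by 1.1 kcal/mol, a miss within the 1.4 kcal/mol that covers eight pairs in ten; at B3LYP-D3(BJ)/def2-SVP as at ωB97M-V/def2-TZVP, the lower reaction energy belongs to the trifluoromethyl member.

How often such an estimate holds was counted on some computed cases of the class; for further cases it may hold less often.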